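Look first at what sits on the reacting atoms. In the alkyne `[CH:8]#[C:7]c1ccc(C(F)(F)F)cc1`, C7 carries a benzene ring, and that ring holds a trifluoromethyl group at the position opposite; C8 carries a single hydrogen. In `[N-:5]=[N+:6]=[O:9]` you have a chain of three atoms: N5 at one end, N6 in the middle and O9 at the other end, with a formal negative charge on N5 and a formal positive charge on N6. What do these two molecules become? Here is the step as drawn: `[N-:5]=[N+:6]=[O:9].FC(F)(F)c1ccc([C:7]#[CH:8])cc1>>FC(F)(F)c1ccc(-[c:7]2[o:9][n:6][n:5][cH:8]2)cc1`.

The step drawn here, read from left to right, is a 1,3-dipolar cycloaddition of nitrous oxide to an alkyne.

Which bonds must form? Two: O9-C7 and N5-C8. Walk round the atoms of the product and you meet a five-membered ring of C7, O9, N6, N5 and C8, with the benzene ring still on C7 and the hydrogen still on C8.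

Where do the structures come from? The saddle point and the minima on both sides were optimised at B3LYP-D3(BJ)/def2-SVP, and every other level you meet today is a single point on those geometries. At that saddle point the reacting atoms form a ring of five atoms.

So how high is the barrier for this step, and how far does that number differ from level to level? One convention before we start: unless something else is named, an energy here is an electronic energy at B3LYP-D3(BJ)/def2-SVP in the gas phase and a barrier is counted from the separated molecules. Begin where the structures were made: the calculation gives a barrier of 23.4 kcal/mol above the separated molecules, in electronic energy at B3LYP-D3(BJ)/def2-SVP in the gas phase. Now take the single points. For the saddle point you then get a barrier of 29.1 kcal/mol above the separated molecules, in electronic energy at ωB97M-V/def2-TZVP//B3LYP-D3(BJ)/def2-SVP in the gas phase. The remaining level yields a barrier of 28.2 kcal/mol above the separated molecules, in electronic energy at ωB97X-D/def2-SVP//B3LYP-D3(BJ)/def2-SVP in the gas phase.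

And the two sides of the reaction, how far apart do they lie? Again start at the optimisation level, with a reaction energy that comes to -45.3 kcal/mol between the separate, relaxed molecules of the two sides, in electronic energy at B3LYP-D3(BJ)/def2-SVP in the gas phase. The first single point brings a reaction energy that comes to -45.6 kcal/mol between the separate, relaxed molecules of the two sides, in electronic energy at ωB97M-V/def2-TZVP//B3LYP-D3(BJ)/def2-SVP in the gas phase. From the second you have a reaction energy that comes to -48.5 kcal/mol between the separate, relaxed molecules of the two sides, in electronic energy at ωB97X-D/def2-SVP//B3LYP-D3(BJ)/def2-SVP in the gas phase.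

Back to the barrier. How far does each single-point barrier differ from the one at the geometry's own level? Set against B3LYP-D3(BJ)/def2-SVP, ωB97M-V/def2-TZVP//B3LYP-D3(BJ)/def2-SVP raises the barrier, counted from the separated molecules, by 5.7 kcal/mol; both barriers are in electronic energy in the gas phase. And for the remaining level? Set against B3LYP-D3(BJ)/def2-SVP, ωB97X-D/def2-SVP//B3LYP-D3(BJ)/def2-SVP raises the barrier, counted from the separated molecules, by 4.8 kcal/mol; both barriers are in electronic energy in the gas phase.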